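Which bonds change in the step `N#CC[N:6]=[N+:1]=[N-:7].C[C:4](C=O)=[CH2:5]>>C[C@:4]1(C=O)[N:6](CC#N)[N:1]=[N:7][CH2:5]1`, and how high is its barrier?

The azide `N#CC[N:6]=[N+:1]=[N-:7]` carries a cyanomethyl group on N6, one end of its nitrogen chain N6, N1, N7. N7, the other end, bears no substituent. N1 carries the formal positive charge and N7 the formal negative charge. The alkene `[CH2:5]=[C:4](C)C=O` has its double bond between C4 and C5: C4 holds a methyl group and a formyl group, and C5 is a methylene end with two hydrogens. The formyl carbon is joined directly to C4, so a carbon-oxygen double bond stands next to the C4-C5 double bond.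

As drawn, from left to right, this step is a 1,3-dipolar cycloaddition of an azide to an alkene.

Two new bonds form: N6-C4 joins the substituted end of the azide to the substituted alkene carbon, and N7-C5 joins the unsubstituted end of the azide to the methylene end. The C4-C5 double bond drops to a single bond, and N6-N1 drops to a single bond. Between N1 and N7 the structures show a double bond on both sides of the arrow. No atom leaves and no bond breaks, and the formal charges on N1 and N7 are absent from the product.

The product `C[C@@:4]1(C=O)[CH2:5][N:7]=[N:1][N:6]1CC#N` has a new ring of five atoms, with three nitrogens in a row. In it C4 is a stereocentre holding the methyl group, the formyl group, N6 and C5; N6 bears the cyanomethyl group, C4 and N1; C5 bears N7, C4 and its two hydrogens.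

The geometries come from B3LYP-D3(BJ)/def2-SVP; the barriers, electronic energies in the gas phase, count from the separated molecules. At B3LYP/def2-SVP this step's barrier is 18.5 kcal/mol, at B3LYP-D3(BJ)/def2-SVP 10.3 kcal/mol: a move by -8.2 kcal/mol. Its class, 443 steps computed alike, has a median of -7.8 kcal/mol for that change, with eight of ten from -9.4 kcal/mol to -6.3 kcal/mol: this step lies inside that span. Add the class's median to a barrier at B3LYP/def2-SVP: in eight of ten or more of these steps the sum lay within 1.6 kcal/mol of the barrier at B3LYP-D3(BJ)/def2-SVP; on a next step of the class allow for as much. On this step itself 18.5 kcal/mol with the median added gives 10.7 kcal/mol, 0.4 kcal/mol from the 10.3 kcal/mol at B3LYP-D3(BJ)/def2-SVP: within that allowance.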